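Let us start with what stands on the board: `CC(C)[C:2]#[N+:5][O-:3]` and `CC[C:1]#[CH:7]`. In the nitrile oxide, C2 carries an isopropyl group and is bonded to N5, and N5 is bonded to O3, which has the formal negative charge. In the alkyne, C1 carries an ethyl group, while C7 at the other end of the triple bond carries only a hydrogen. We have two reactive ends on each molecule, so we can draw two pairings.

Here is one of them: `CC(C)[C:2]#[N+:5][O-:3].CC[C:1]#[CH:7]>>CC[c:1]1[o:3][n:5][c:2](C(C)C)[cH:7]1`. We see C2-C7 form and O3-C1 form, and the product is `CCc1cc(C(C)C)no1`, with the ethyl group on the ring carbon bonded to oxygen. We call this the substituted carbon at oxygen path. Here is the other: `CC(C)[C:2]#[N+:5][O-:3].CC[C:1]#[CH:7]>>CC[c:1]1[c:2](C(C)C)[n:5][o:3][cH:7]1`. This time C2-C1 forms and O3-C7 forms, and the product is `CC[c:1]1[cH:7][o:3][n:5][c:2]1C(C)C`, with the ethyl group on the ring carbon next to the one that bears the isopropyl group. We call this the substituted carbon at carbon path. Both drawings end in a five-membered ring. In each of them, C1 and C7 are ring neighbours, and so are C2 and N5, and N5 and O3. The two paths use the same atoms, and they differ only in which end of the alkyne meets which end of the dipole.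

Now we can ask what someone might foresee from these drawings alone. The forecaster reasoned that the two alkyl groups would get in each other's way if C1 met C2. The forecaster reasoned that the alkyl group would polarize the alkyne and that C7 would be the better partner for the carbon end of the dipole. It reasoned that C1 would suit the oxygen end. The forecaster judged that this electronic bias would be weak on its own. The forecaster expected that the substituted carbon at oxygen path would have the lower barrier. The forecaster reasoned that both effects would point the same way and that the alkyl groups would add to the gap.

What follows is electronic energy at ωB97M-V/def2-TZVP on geometries from B3LYP-D3(BJ)/def2-SVP in the gas phase, with each barrier counted from the separated molecules, wherever nothing else is named. As for the two barriers, the blind forecast that the substituted carbon at oxygen path would have the lower barrier holds: the barrier in electronic energy above the separated molecules at ωB97M-V/def2-TZVP//B3LYP-D3(BJ)/def2-SVP in the gas phase on the substituted carbon at carbon path, 16.3 kcal/mol, is higher than that on the substituted carbon at oxygen path, 14.1 kcal/mol. The blind forecast of 2.0 kcal/mol for the gap by which the substituted carbon at oxygen path would lie below the other, both barriers taken in electronic energy above the separated molecules at ωB97M-V/def2-TZVP//B3LYP-D3(BJ)/def2-SVP in the gas phase, came out 0.2 kcal/mol too small, which counts as a hit. We can now write the verdict on the board. The substituted carbon at oxygen path is favoured over the substituted carbon at carbon path, of the paths computed. Here is the gap between the two saddle points: the barrier in electronic energy above the separated molecules at ωB97M-V/def2-TZVP//B3LYP-D3(BJ)/def2-SVP in the gas phase of the substituted carbon at oxygen path lies 2.2 kcal/mol below that of the substituted carbon at carbon path.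

Where do the two transition states differ? In both, the reacting atoms form a ring of five atoms. The charges are IAO charges and the bond orders are of Wiberg's kind, in the IAO basis, at B3LYP-D3(BJ)/def2-SVP. The transition state is early in both paths. The two paths are about the same in the mean share of their change in bond order that the two forming bonds have made and the charge on C2, all at the transition state.

Let us look next at the balance between the two forming bonds. The synchronicity at the transition state of the substituted carbon at carbon path, 0.91, is larger than that at the transition state of the substituted carbon at oxygen path, 0.82. At the transition state of the substituted carbon at carbon path, C2-C1 and O3-C7 are about equally far along.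

Then we turn to the atoms that meet. On the substituted carbon at oxygen path we write down O3 with a charge of -0.34 e at the transition state of the substituted carbon at oxygen path, C7 with a charge of -0.27 e and C1 with a charge of 0.02 e. Beside them, on the substituted carbon at carbon path, we write O3 with a charge of -0.32 e at the transition state of the substituted carbon at carbon path, C7 with a charge of -0.19 e and C1 with a charge of -0.07 e.

Now we go on to the two products at the end of the paths. The reaction energy in electronic energy between the separate, relaxed molecules of the two sides at ωB97M-V/def2-TZVP//B3LYP-D3(BJ)/def2-SVP in the gas phase on the substituted carbon at oxygen path, -85.2 kcal/mol, is lower than that on the substituted carbon at carbon path, -81.6 kcal/mol.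

One more pair of barriers belongs on the board, from the method that supplied the geometries. The barrier in electronic energy above the separated molecules at B3LYP-D3(BJ)/def2-SVP in the gas phase on the substituted carbon at oxygen path, 9.8 kcal/mol, is lower than that on the substituted carbon at carbon path, 11.8 kcal/mol.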